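What happens when these two molecules meet, how high is the barrier, and what does the transition state look like: `C[C:9](=[O:10])[CH:1]=[C:2]=[O:7].FC[CH:8]=[O:5]>>C[C:9]1=[CH:1][C:2](=[O:7])[O:5][C@@H:8](CF)[O:10]1`?

Seeing only these structures, the forecaster thought that the two ends of the ring closure were very different in character. Let us put the structures in front of us and follow that thought. The step drawn here, read from left to right, is a [4+2] cycloaddition of an alpha-oxoketene with a carbonyl compound to a 1,3-dioxin-4-one. Partner A is `C[C:9](=[O:10])[CH:1]=[C:2]=[O:7]`, which bears C1, C2, O7, C9 and O10, and partner B is `[O:5]=[CH:8]CF`, which bears O5 and C8.

Read the drawing atom by atom. O10 is the carbonyl oxygen on C9, and C9 also carries the methyl group. C1 joins C9 to the ketene carbon C2, which holds O7. In the other molecule, C8 is the aldehyde carbon, bonded to O5 and to the fluoromethyl group. Two bonds form: O10-C8 and C2-O5. C8-O5 drops to a single bond, C1-C2 drops to a single bond, O10-C9 drops to a single bond, and C9-C1 rises to a double bond. The ring of the product holds six atoms.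

The forecaster reasoned that C2 would be highly electrophilic and that O5 would attack it readily. It expected C2-O5 to be well formed at the transition state. The forecaster expected O10-C8 to stay long, since a weakly nucleophilic O10 would be a poor partner for C8. The forecaster judged that a polarized aldehyde would make the ring closure facile. It reasoned that a tight, ordered saddle should still cost free energy. The forecaster concluded that the transition state would be central, since one bond should be well formed and the other barely begun.

Now we turn to the calculation. Before any energy, one convention: energies are given in free energy (harmonic, 1 M) at ωB97M-V/def2-TZVP//B3LYP-D3(BJ)/def2-SVP in the gas phase, unless something else is named, and a barrier is counted from the complex of the two partners. The climb comes out as a barrier of 11.6 kcal/mol in free energy (harmonic, 1 M) above the complex of the two partners at ωB97M-V/def2-TZVP//B3LYP-D3(BJ)/def2-SVP in the gas phase. The blind forecast of 19.0 kcal/mol for the barrier in free energy (harmonic, 1 M) above the complex of the two partners at ωB97M-V/def2-TZVP//B3LYP-D3(BJ)/def2-SVP in the gas phase came out 7.4 kcal/mol too high. Across the whole step the path carries a reaction energy in free energy (harmonic, 1 M) between the minima at the two ends of the path at ωB97M-V/def2-TZVP//B3LYP-D3(BJ)/def2-SVP in the gas phase that comes to -18.1 kcal/mol.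

Next we look at the geometry of the two forming bonds. The optimised structure has O10-C8 at 2.18 Å at the transition state. The forecast of 2.40 Å for O10-C8 came out 0.22 Å too long. The same structure has C2-O5 at 2.15 Å. The forecast of 1.85 Å for C2-O5 came out 0.30 Å too short. For scale, the path ends with O10-C8 at 1.42 Å at the product end of the path and C2-O5 at 1.39 Å. The motion across the saddle is a single imaginary frequency of 146i cm-1. Of the stretching of the two forming bonds in the imaginary mode, C2-O5 makes up 68%.

What does reaching this geometry cost each partner? The electronic distortion energy of partner B at B3LYP-D3(BJ)/def2-SVP in the gas phase, 1.5 kcal/mol, is smaller than that of partner A, 10.5 kcal/mol. Set beside these stands an electronic interaction energy of -15.1 kcal/mol between the two distorted partners at the transition state at B3LYP-D3(BJ)/def2-SVP in the gas phase.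

Charges are IAO charges and bond orders are Wiberg bond orders in the IAO basis, at B3LYP-D3(BJ)/def2-SVP. Around the ring, the bonds of the old framework show a bond order of 1.17 for C9-C1 at the transition state, a bond order of 1.66 for O10-C9 and a bond order of 1.50 for C1-C2. The carbonyl of partner B shows a bond order of 1.72 for C8-O5.

Now, how far have the two forming bonds come? The structure has a bond order of 0.16 for O10-C8 and a bond order of 0.17 for C2-O5. O10-C8 stands at 17% of its change in bond order, and C2-O5 stands at 18% of its change in bond order. C2-O5 and O10-C8 are about equally far along at the transition state. On average the two forming bonds stand at 17% of their change in bond order at the transition state. The blind forecast that the transition state would be central does not hold: the transition state is early.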